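Here is our structure on the board: `[c:6]1(-[n:1]2[n:5]nn[c:8]2[CH2:9]CC(=O)c2ccccc2)[c:4]([CH3:2])ccc[cH:7]1`. We begin at the benzene ring on the ketone, step through the carbonyl carbon and along two methylene carbons, and arrive at C8 of the tetrazole, a five-membered ring in which N1 sits between C8 and N5. From N1 we cross to C6 of a six-membered ring, and N1-C6 is our moving part. No bond forms or breaks: this is a rotation around the bond that joins two aromatic rings, through the flat form. Now we write the flanks on the board: around N1-C6, C8 bears a methylene carbon, N5 is bare, C4 bears a methyl group and C7 bears a hydrogen. At the transition state C8 faces C7 and N5 faces C4. Energies and geometries were computed with OrbMol v2 (a neural network potential).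

The forecaster first noted that this passage pairs the methyl on C4 with the small edge of N5 and the chain methylene on C8 with H7, sparing the much worse meeting of methyl against methylene. It judged the methylene against H7 the harder contact, as the chain had to bend away and both outer bonds had to splay, and it took the methyl against N5 as milder but still crowded. It allowed some help from the five-membered ring, whose outer bonds fan wider than those of a six-membered ring. Conjugation between the electron-poor tetrazole and the aryl ring looked too weak to repay the strain, and the fairly short ring-to-ring bond tightened the contacts further. The forecaster therefore settled on a strongly twisted minimum and a moderate barrier, with the chain swinging aside during the turn.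

What does the turn cost us? The measure is gas-phase electronic energy, from the starting form. We land on an 11.4 kcal/mol barrier. The barrier is that of a single initial conformer. Beside it we write a barrier of 10.0 kcal/mol for the way back. Counted from the start, the final form is 1.4 kcal/mol higher. The potential stands in for ωB97M-V/def2-TZVPD. Next we follow the geometry: the twist of one ring against the other moves from about 60° through 3° at the transition state to about 80°. At the transition state the torsion angle C8-N1-C6-C4 comes to -177°. We mark the contacts on both edges: on the edge where C8 faces C7, the closest contact at the saddle point is H9···H7 at 1.83 Å, and on the edge where N5 faces C4, the closest contact at the transition state is N5···H2 at 2.50 Å. N1-C6 goes from 1.43 Å before the turn to 1.44 Å at the saddle point and to 1.43 Å after the turn, and the angle N1-C6-C7 passes from 118° through 118° at the saddle to 119°. Now we hold the forecast against these numbers. The guess for the barrier, 7.0 kcal/mol, ended up 4.4 kcal/mol too low. The guess of 74° for the twist at the start was about 14° too wide. The passage with C8 facing C4 was not computed.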